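Notes to self on the ring contraction `C=[C:1]1C[C:4](N)=[N:3][N:6]1N>>C=[C:1]1C[C:4]1(N)/[N:3]=[N:6]/N`. Start with what is drawn. The reactant `C=[C:1]1C[C:4](N)=[N:3][N:6]1N` is a five-membered ring holding two adjacent nitrogens, N3 and N6. C1 is a ring carbon that carries the exocyclic methylene group and is bonded to N6. N6 carries an amino group outside the ring. C4 is the ring carbon with a double bond to N3, and it has an amino group of its own. A ring methylene links C1 and C4. In the product `C=[C:1]1C[C:4]1(N)/[N:3]=[N:6]/N` the ring has three carbons: C1, C4 and that same methylene. The nitrogens hang off C4 as a chain.

Bond bookkeeping from the drawings. C4-C1 forms. N6-C1 breaks. N6-N3 rises to a double bond. C4-N3 drops to a single bond. The reacting atoms C1, C4, N3 and N6 make up a ring of four atoms at the transition state, so C1 moves from one end of the chain to the other.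

What would one guess from the structures alone? The forecaster reasoned that the migrating carbon must partly let go of N6 before C4 can bind it. It reasoned, mistakenly, that the methylene group on C1 would spread out whatever deficiency develops there as the old bond loosens; C1 is vinylic, so that deficiency would lie in an orbital at right angles to the C=C π bond, out of conjugation with it. The forecaster pictured C1 swinging over to C4 only afterwards, so that the profile should look staged around a loosened region. The forecaster judged that the product should lie above the reactant, so that the transition state should look like the product. The forecaster thought that the cost of such a shift would be eased by the methylene group, on the mistaken premise above, and by the two amino groups, and its barrier guess was set with that help counted in.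

Now the path itself. Two conventions for these notes: bond orders are Wiberg bond orders in the IAO basis, and unless something else is named, an energy here is an electronic energy at B3LYP-D3(BJ)/def2-SVP in the gas phase, and a barrier is counted from the minimum at the reactant end of the path.

The place to look at the reactant end is the pair of contacts that C1 has with N6 and C4: at 1% of the stretch of the path in which the bonds change the electronic energy at B3LYP-D3(BJ)/def2-SVP in the gas phase is 22.3 kcal/mol above the minimum at the reactant end of the path, with C4-C1 at 2.25 Å (bond order 0.01), N6-C1 at 1.50 Å (0.98).

How high is the top? The path passes over a barrier of 75.7 kcal/mol in electronic energy above the minimum at the reactant end of the path at B3LYP-D3(BJ)/def2-SVP in the gas phase. Single points on the same geometries give a barrier of 83.3 kcal/mol in electronic energy above the minimum at the reactant end of the path at ωB97M-V/def2-TZVP//B3LYP-D3(BJ)/def2-SVP in the gas phase. On the height, the blind forecast of 38.0 kcal/mol for the barrier in electronic energy above the minimum at the reactant end of the path at B3LYP-D3(BJ)/def2-SVP in the gas phase was 37.7 kcal/mol too low.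

Where along the bond changes does that top sit? The transition state lies at 72% of the stretch of the path in which the bonds change. The blind forecast that the transition state would be late does not hold: judged by how far the bond changes have come, the transition state is central.

Next question for the two bonds at C1 is their sequence. N6-C1 reaches half of its change at 42% of the stretch of the path in which the bonds change, and C4-C1 reaches half of its change at 78% of that stretch. Turning to the sequence: the blind forecast that N6-C1 would change before C4-C1 along the path holds: along the path N6-C1 changes before C4-C1.

As for the overall form of the profile, the forecast that the path would run in two stages does not hold: the path runs in one stage.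

The same two contacts of C1 are worth checking again at the product end, where the three-membered ring is being drawn shut: at 98% of the stretch of the path in which the bonds change the electronic energy at B3LYP-D3(BJ)/def2-SVP in the gas phase is 57.9 kcal/mol above the minimum at the reactant end of the path, with C4-C1 at 1.68 Å (bond order 0.82), N6-C1 at 2.55 Å (0.03).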